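In `Cl[C:5]#[N+:3][O-:6].COC(=O)[C:9]#[C:4]C(F)(F)F>>COC(=O)[c:9]1[c:5](Cl)[n:3][o:6][c:4]1C(F)(F)F` the bonds to be made are C5-C9 and O6-C4, and the triple bonds drawn between C5 and N3 and between C9 and C4 are the ones that must give way. The step drawn here, read from left to right, is a 1,3-dipolar cycloaddition of a nitrile oxide to an alkyne. The nitrile oxide `Cl[C:5]#[N+:3][O-:6]` is an unbranched chain of three heavy atoms with a chlorine atom at one end. C5 carries the chlorine and is joined by a triple bond to N3, which holds a formal positive charge. N3 is joined by a single bond to O6, which holds a formal negative charge. C5 and O6 are the two ends of this chain, and each of them takes up one new bond. The alkyne `COC(=O)[C:9]#[C:4]C(F)(F)F` has two carbon atoms, C9 and C4, joined by a triple bond, and neither carries a hydrogen atom. C9 bears a methyl ester group, attached through its carbonyl carbon, and C4 bears a trifluoromethyl group. The two ends of the alkyne are therefore different, and the labels fix the pairing: C5 joins the ester-bearing C9, and O6 joins the trifluoromethyl-bearing C4. The product `COC(=O)[c:9]1[c:5](Cl)[n:3][o:6][c:4]1C(F)(F)F` contains a new isoxazole ring of five atoms, closed by C5-C9 and O6-C4, and its formal charges are gone. In this ring C5 keeps the chlorine, C9 the ester group and C4 the trifluoromethyl group, and C4 now also bears O6. On geometries from B3LYP-D3(BJ)/def2-SVP throughout: electronic energies in the gas phase, with barriers from the separated molecules. -3.2 kcal/mol: by so much this step's barrier moves from M06-2X/def2-TZVP, 10.3 kcal/mol, to ωB97M-V/def2-TZVP, 7.1 kcal/mol. Among the 111 steps of its class computed alike the median move is -2.9 kcal/mol; between -3.8 kcal/mol and -1.5 kcal/mol lie eight of ten: this step lies inside that span. In eight of ten or more of these steps the class's median, added to the barrier at M06-2X/def2-TZVP, gave the barrier at ωB97M-V/def2-TZVP to within 1.4 kcal/mol: on a next step of the class computed alike allow for that much. For this step the sum is 7.4 kcal/mol and the barrier at ωB97M-V/def2-TZVP 7.1 kcal/mol: 0.3 kcal/mol apart, within the allowance; taken as it is, the barrier at M06-2X/def2-TZVP misses that at ωB97M-V/def2-TZVP by 3.2 kcal/mol; this step is itself among the 111 steps counted.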